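One bond has to be made and two have to be broken in `C[Se@@:5](=[O:1])[C:9](C)(CCC(=O)C(F)(F)F)[CH3:4]>>C[Se:5][OH:1].C[C:9](CCC(=O)C(F)(F)F)=[CH2:4]`: H4-O1 forms, and H4-C4 and C9-Se5 break. On the left, Se5 carries a methyl group, O1 and C9. C9 carries two methyl groups, one of which is C4, and a chain. That chain runs through two methylene groups to a ketone carbon and its trifluoromethyl group, and it crosses to the right side unchanged. H4 passes from C4 to O1, and Se5 keeps its methyl group and O1. C4-C9 rises to a double bond, with C4 as its methylene end, and Se5-O1 drops to a single bond. One molecule goes in and two come out.

The step drawn here, read from left to right, is a selenoxide syn elimination.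

A synthetic chemist wants one barrier to write in a notebook, but a barrier here comes with a level attached. The saddle point and the minima on both sides were optimised at B3LYP-D3(BJ)/def2-SVP, and each other level named below is a single point on those structures. How high is the saddle point between the two sides? How far does that figure differ from level to level? And what is the energy between the reactant and the two separate products?

Energies are given in electronic energy at B3LYP-D3(BJ)/def2-SVP in the gas phase and a barrier is counted from the reactant at its lowest located minimum, unless something else is named. For this step the calculation gives a barrier of 19.2 kcal/mol in electronic energy above the reactant at its lowest located minimum at B3LYP-D3(BJ)/def2-SVP in the gas phase. The first of the single points carries a barrier of 22.6 kcal/mol in electronic energy above the reactant at its lowest located minimum at B3LYP/6-31G(d)//B3LYP-D3(BJ)/def2-SVP in the gas phase. The second comes out with a barrier of 20.2 kcal/mol in electronic energy above the reactant at its lowest located minimum at B3LYP/def2-SVP//B3LYP-D3(BJ)/def2-SVP in the gas phase. A third single point shows a barrier of 22.7 kcal/mol in electronic energy above the reactant at its lowest located minimum at B3LYP-D3(BJ)/def2-TZVP//B3LYP-D3(BJ)/def2-SVP in the gas phase. The fourth comes to a barrier of 24.8 kcal/mol in electronic energy above the reactant at its lowest located minimum at PBE0-D3(BJ)/def2-TZVP//B3LYP-D3(BJ)/def2-SVP in the gas phase. The fifth has a barrier of 28.6 kcal/mol in electronic energy above the reactant at its lowest located minimum at ωB97X-D/def2-TZVP//B3LYP-D3(BJ)/def2-SVP in the gas phase.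

Now the balance between the two sides, with the levels in the same order. The calculation puts down a 3.9 kcal/mol reaction energy in electronic energy between the separate, relaxed molecules of the two sides at B3LYP-D3(BJ)/def2-SVP in the gas phase. The single points open with a -2.3 kcal/mol reaction energy in electronic energy between the separate, relaxed molecules of the two sides at B3LYP/6-31G(d)//B3LYP-D3(BJ)/def2-SVP in the gas phase. Next stands a -4.7 kcal/mol reaction energy in electronic energy between the separate, relaxed molecules of the two sides at B3LYP/def2-SVP//B3LYP-D3(BJ)/def2-SVP in the gas phase. After that comes a 3.5 kcal/mol reaction energy in electronic energy between the separate, relaxed molecules of the two sides at B3LYP-D3(BJ)/def2-TZVP//B3LYP-D3(BJ)/def2-SVP in the gas phase. Then there is an 8.1 kcal/mol reaction energy in electronic energy between the separate, relaxed molecules of the two sides at PBE0-D3(BJ)/def2-TZVP//B3LYP-D3(BJ)/def2-SVP in the gas phase. The fifth single point has a 4.0 kcal/mol reaction energy in electronic energy between the separate, relaxed molecules of the two sides at ωB97X-D/def2-TZVP//B3LYP-D3(BJ)/def2-SVP in the gas phase.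

Back to the saddle point, and to the gap between each level and the one that produced the structures. Taking the single points in their order, set against B3LYP-D3(BJ)/def2-SVP, B3LYP/6-31G(d)//B3LYP-D3(BJ)/def2-SVP raises the barrier, counted from the reactant at its lowest located minimum, by 3.4 kcal/mol; both barriers are in electronic energy in the gas phase. For the second of them, set against B3LYP-D3(BJ)/def2-SVP, B3LYP/def2-SVP//B3LYP-D3(BJ)/def2-SVP moves the barrier, counted from the reactant at its lowest located minimum, by 1.0 kcal/mol: the two values count as about the same; both barriers are in electronic energy in the gas phase. With the third, set against B3LYP-D3(BJ)/def2-SVP, B3LYP-D3(BJ)/def2-TZVP//B3LYP-D3(BJ)/def2-SVP raises the barrier, counted from the reactant at its lowest located minimum, by 3.5 kcal/mol; both barriers are in electronic energy in the gas phase. The fourth gives a gap of its own: set against B3LYP-D3(BJ)/def2-SVP, PBE0-D3(BJ)/def2-TZVP//B3LYP-D3(BJ)/def2-SVP raises the barrier, counted from the reactant at its lowest located minimum, by 5.6 kcal/mol; both barriers are in electronic energy in the gas phase. Finally, set against B3LYP-D3(BJ)/def2-SVP, ωB97X-D/def2-TZVP//B3LYP-D3(BJ)/def2-SVP raises the barrier, counted from the reactant at its lowest located minimum, by 9.4 kcal/mol; both barriers are in electronic energy in the gas phase.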